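Let us begin with what the forecaster could see, and what it could not. It had the two structures, the list of bonds that change, the level, the medium and the question; it had no number from the calculation. Here is the step as it was drawn: `[cH:6]1[cH:8][n:11][n:7][cH:10][n:5]1.CC(=O)O[CH:4]=[CH2:3]>>CC(=O)O[C@@H:4]1[C@H:8]2[CH:6]=[N:5][C@H:10]([N:7]=[N:11]2)[CH2:3]1`.

The step drawn here, read from left to right, is a Diels-Alder reaction of an azine with an alkene.

Partner A is `[cH:6]1[cH:8][n:11][n:7][cH:10][n:5]1`, which bears N5, C6, N7, C8, C10 and N11, and partner B is `[CH2:3]=[CH:4]OC(C)=O`, which bears C3 and C4.

What can you read off these structures yourself? Partner A is a six-membered ring with three nitrogens. In that ring C10 sits between N5 and N7, and C8 sits between C6 and N11. In partner B the ester oxygen is attached to C4, and C3 is the methylene end. Now compare the two sides of the arrow. C8-C4 and C10-C3 are the two new bonds, and C4-C3 drops to a single bond. N11-N7 and C6-N5 each rise to a double bond.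

So how did the forecaster reason from there? It reasoned that electrons would flow from the alkene into the nitrogen-rich ring. The forecaster judged C10 to be the most electron-deficient site and C8 to be less so. It expected the ester oxygen to push the high-lying electron density toward C3. On that picture, the forecaster expected C10-C3 to be clearly shorter than C8-C4 at the transition state. What about the barrier? The forecaster thought that puckering the ring and giving up its stabilization should cost energy. It reasoned that this cost and a moderately donating oxygen substituent would fix the height of the climb. And the look of the transition state? The forecaster pictured a ring beginning to pucker and an alkene beginning to pyramidalize. It expected both new bonds to remain beyond normal single-bond length, and it expected the nitrogen-nitrogen bridge to lack double-bond character as yet. The forecaster concluded that the transition state would be central.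

Now turn to the calculation, and take the geometry to begin with. Look at the new bond at C10.

The optimised structure has C10-C3 at 2.01 Å at the transition state. The forecast of 2.15 Å for C10-C3 came out 0.14 Å too long, which counts as a hit.

And the new bond at C4? The computed geometry has C8-C4 at 2.24 Å. The forecast of 2.55 Å for C8-C4 came out 0.31 Å too long. The same two bonds appear on the computed path as C10-C3 at 1.55 Å at the product end of the path and C8-C4 at 1.56 Å.

How far have the bonds come by then? You need a measure for that. By bond order is meant the Wiberg bond order in the IAO basis, by charge the IAO charge, at B3LYP-D3(BJ)/def2-SVP. For the two new bonds the calculation has C10-C3 with a bond order of 0.47 at the transition state and C8-C4 with a bond order of 0.34. In the ring you find N11-N7 with a bond order of 1.64 and C6-N5 with a bond order of 1.63, and the alkene bond stands at C4-C3 with a bond order of 1.42. So the nitrogen-nitrogen bridge already has more double-bond character than the forecaster expected. C10-C3 has made 49% of its change in bond order, and C8-C4 has made 36% of its change in bond order. The two forming bonds have made 43% of their change in bond order on average.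

The blind forecast that the transition state would be central holds: this is a central transition state.

Along the path the bonds change in one stage.

Now for the energies. The level is B3LYP-D3(BJ)/def2-TZVP//B3LYP-D3(BJ)/def2-SVP in the gas phase and the energies are given in electronic energy, unless something else is named; a barrier is counted from the separated molecules. Which orbital pair should you look at? The calculation offers both. The gap from the HOMO of partner A to the LUMO of partner B at B3LYP-D3(BJ)/def2-SVP, 6.2 eV, is larger than the gap from the HOMO of partner B to the LUMO of partner A at B3LYP-D3(BJ)/def2-SVP, 4.7 eV. And the charge? Partner A has taken up 0.13 e of charge at the transition state, and partner B has given up 0.13 e of charge at the transition state. Across the whole step the calculation has a -10.6 kcal/mol reaction energy in electronic energy between the separate, relaxed molecules of the two sides at B3LYP-D3(BJ)/def2-TZVP//B3LYP-D3(BJ)/def2-SVP in the gas phase.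

What is the climb made of? You can split it into the work of bending each partner and the interaction between the bent partners.

The 24.8 kcal/mol of electronic energy to distort partner A, the 12.0 kcal/mol of electronic energy to distort partner B and the electronic interaction energy of -20.8 kcal/mol between them add up to the barrier of 16.0 kcal/mol in electronic energy above the separated molecules at B3LYP-D3(BJ)/def2-SVP in the gas phase.

The climb comes out in the end as a barrier in electronic energy above the separated molecules at B3LYP-D3(BJ)/def2-TZVP//B3LYP-D3(BJ)/def2-SVP in the gas phase that comes to 19.9 kcal/mol. The blind forecast of 22.0 kcal/mol for the barrier in electronic energy above the separated molecules at B3LYP-D3(BJ)/def2-TZVP//B3LYP-D3(BJ)/def2-SVP in the gas phase came out 2.1 kcal/mol too high. B3LYP-D3(BJ)/def2-TZVP puts this step's reaction energy too high: on the same geometries ωB97M-V/def2-TZVP gives -19.8 kcal/mol.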